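Four carbons react in `O=c1o[cH:6][cH:5][cH:4][cH:9]1.COC(=O)[C:8](Cl)=[CH2:3]>>COC(=O)[C@:8]1(Cl)[C@H:6]2OC(=O)[C@H:9]([CH:4]=[CH:5]2)[CH2:3]1`, and the groups on them can be read straight off the drawing. In the alkene `[CH2:3]=[C:8](Cl)C(=O)OC`, C8 carries a chlorine atom and the methyl ester group, while C3 is a plain methylene end. The other partner, `O=c1[cH:9][cH:4][cH:5][cH:6]o1`, is a six-membered ring of five carbons and one oxygen, with a carbonyl group inside the ring. In that ring, C6 is bonded to the ring oxygen and C9 to the carbonyl carbon. As drawn, from left to right, this step is a Diels-Alder reaction of a 2-pyrone with an alkene. Two bonds form. C9-C3 joins the carbon beside the ring carbonyl to the methylene end, and C6-C8 joins the carbon on the ring oxygen to the carbon with the chlorine and the ester. No pair of bonded atoms comes apart. C3-C8 drops to a single bond. In the old ring, C9-C4 and C5-C6 drop to single bonds, and C4-C5 rises to a double bond. The product `COC(=O)[C@@:8]1(Cl)[CH2:3][C@H:9]2[CH:4]=[CH:5][C@@H:6]1OC2=O` is a bridged bicycle with C6 and C9 as its bridgeheads. Three two-atom bridges link them: the ring oxygen with the carbonyl carbon, C4 with C5, and C3 with C8. Chlorine and ester now sit on a ring carbon next to bridgehead C6, and the drawing fixes the configuration at C6, C8 and C9. The two reaction energies told here are taken between the separate, relaxed molecules of the two sides, as the product side's energy less the reactant side's; geometries, harmonic frequencies and energies are all computed at B3LYP-D3(BJ)/def2-SVP in the gas phase; throughout this class two molecules become one. In electronic energy the reaction energy is -25.4 kcal/mol, with zero-point energy -21.3 kcal/mol: this step's correction comes to +4.1 kcal/mol. The correction is a change in zero-point energy, the energy that every vibration keeps even at absolute zero: two molecules end as one, so free motion has turned into further vibrations, and the product side holds more zero-point energy. Taking every class together, over 22,029 computed steps in which two molecules become one, none larger than 28 non-hydrogen atoms, the corrections centre on a median of +4.5 kcal/mol, with four in five between +3.4 kcal/mol and +5.6 kcal/mol; for a similar step of a class not counted here: add 4.5 kcal/mol to its electronic reaction energy; margin 1.1 kcal/mol. That margin comes from the classes counted, most of them cycloadditions, and holds less often outside them. Counting this class alone, 317 steps give a median correction of +4.5 kcal/mol, four in five between +4.1 kcal/mol and +4.9 kcal/mol; this step's own correction lies at the lower end of that range. For a further step of the class: add 4.5 kcal/mol to its electronic reaction energy to obtain the one with zero-point energy; margin 0.4 kcal/mol, that range's farthest reach from its median; it is the correction's spread that the margin measures: how accurate the reaction energy is at this level is another matter. On this step the coarser rule gives -20.9 kcal/mol against -21.3 kcal/mol computed: 0.4 kcal/mol apart, inside the coarser rule's margin of 1.1 kcal/mol. The class's rule yields -25.4 kcal/mol plus 4.5 kcal/mol, that is -20.9 kcal/mol, and leaves 0.4 kcal/mol to the computed -21.3 kcal/mol: inside the class's margin of 0.4 kcal/mol; of the two rules neither lands nearer.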